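`C/[N:5]=[CH:6]/[CH:3]=[C:1](/[N+](=O)[O-])[CH3:4]>>C[NH:5]/[CH:6]=[CH:3]\[C:1]([N+](=O)[O-])=[CH2:4]`

`C/[N:5]=[CH:6]/[CH:3]=[C:1](/c1cccc(Cl)c1)[CH3:4]>>C[NH:5]/[CH:6]=[CH:3]\[C:1](c1cccc(Cl)c1)=[CH2:4]`

Each of the two reactions drawn here, read from left to right, is a [1,5] sigmatropic shift of hydrogen from a methyl group, cis to the imine carbon and facing the lone pair of nitrogen, to the nitrogen of a 1-azadiene, giving a dienamine.

Both reactions share one skeleton and one set of reacting atoms. In the nitro member and the 3-chlorophenyl member alike, the reactant is built on a chain of five heavy atoms: N5, C6, C3, C1 and C4. N5 carries a methyl group and is double-bonded to C6, C6 is singly bonded to C3, C3 is double-bonded to C1, and C4 is a methyl carbon on C1 that bears H4. H4 passes from one end of this chain to the other: the H4-C4 bond breaks and the H4-N5 bond forms. Along the chain, C4-C1 rises to a double bond, C3-C6 rises to a double bond, C1-C3 drops to a single bond, and C6-N5 drops to a single bond.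

The one group that differs stands on C1: a nitro group, attached through its nitrogen, in the nitro member, and a 3-chlorophenyl ring, attached through a ring carbon, in the 3-chlorophenyl member. C1 belongs to neither the bond that forms nor the bond that breaks, but it is next to C4, the carbon that gives up H4. Each product is a dienamine, with N5 bearing the former H4 and its methyl group, and C4 now a terminal methylene carbon on C1.

No lower barrier is named where the two lie within 1.0 kcal/mol; either member's barrier starts from the reactant at its lowest located minimum; all barriers here are electronic energies in the gas phase; the energies at both levels rest on the geometries optimised at B3LYP-D3(BJ)/def2-SVP.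

At M06-2X/def2-TZVP the calculation gives 30.5 kcal/mol for the nitro member and 29.3 kcal/mol for the 3-chlorophenyl member; between the two lies a gap of 1.2 kcal/mol, the 3-chlorophenyl member being the lower.

The nitro member comes to a barrier of 31.0 kcal/mol at ωB97M-V/def2-TZVP, the 3-chlorophenyl member to one of 29.5 kcal/mol: the 3-chlorophenyl member has the lower barrier, by 1.5 kcal/mol.

With the change of level the nitro member's barrier moves by +0.5 kcal/mol and the 3-chlorophenyl member's by +0.2 kcal/mol; the gap, the 3-chlorophenyl member's barrier less the nitro member's, goes from -1.2 kcal/mol to -1.5 kcal/mol: a move of 0.3 kcal/mol.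

Taking the counted pairs of the class together, 163 pairs of 135 reactions, a single barrier moves by a median of 0.5 kcal/mol, the gap of a pair by a median of 0.2 kcal/mol, signs left aside; eight of ten gaps stay within 0.5 kcal/mol; taken over the 95 pairs whose gap is called at M06-2X/def2-TZVP: the same order at ωB97M-V/def2-TZVP in 90, the other order in none, too close to call in 5; the class's count takes in this pair too.

Where a further pair of the class comes in, what the gap is at M06-2X/def2-TZVP serves as the estimate at ωB97M-V/def2-TZVP, and eight of ten stay within 0.5 kcal/mol of that; a single barrier is another matter: its median move, 0.5 kcal/mol, is at least twice the gap's, 0.2 kcal/mol; these numbers leave aside how near either level comes to the truth.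

With 0.3 kcal/mol, the move of this pair's gap lies within the allowance of 0.5 kcal/mol; the order of the two holds, with the 3-chlorophenyl member the lower at M06-2X/def2-TZVP as at ωB97M-V/def2-TZVP.

How often such an estimate holds was counted on some computed cases of the class; for further cases it may hold less often.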